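Let us start at the board with the two molecules of one member, `[N-]=[N+]=Nc1ccc(Cl)cc1` and `C=CC`. The azide part of the first has three nitrogens in a row. In the labelled drawing `Clc1ccc([N:3]=[N+:9]=[N-:6])cc1` we see N3 bearing the aryl ring, N9 as the middle nitrogen with the formal positive charge, and N6 as the terminal nitrogen with the formal negative charge and no group on it. On the alkene, `C[CH:4]=[CH2:8]`, C4 bears the methyl group and C8 is the methylene end. The aryl ring sits on one reacting nitrogen, the methyl group sits on one reacting carbon, and the other pair of reacting atoms, N6 and C8, carries neither group.

Now the whole change as drawn: `Clc1ccc([N:3]=[N+:9]=[N-:6])cc1.C[CH:4]=[CH2:8]>>C[C@H:4]1[N:3](c2ccc(Cl)cc2)[N:9]=[N:6][CH2:8]1`. Two bonds form, N3-C4 and N6-C8, and they close one ring of five atoms: N3, N9, N6, C8 and C4. In the drawn product C4-C8 drops to a single bond and N3-N9 drops to a single bond. The methyl group stays on C4 and the aryl ring stays on N3, and these two ring atoms are now neighbours. All four members share this step, and at the transition state the reacting atoms form a ring of five atoms.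

What differs from member to member is the group on N3. We write the other three azides next to the first: `[N-:6]=[N+:9]=[N:3]c1ccc(F)cc1`, `N#Cc1ccc([N:3]=[N+:9]=[N-:6])cc1` and `[N-:6]=[N+:9]=[N:3]c1cccc(F)c1`. The alkene is the same in all four. Our reference point is the ring carbon that holds N3. In the 4-chlorophenyl, 4-fluorophenyl and 4-cyanophenyl members the substituent sits para to that carbon, and in the 3-fluorophenyl member it sits meta to it. That gives us three para members and one meta member. Two of the para members carry a halogen and the third carries the cyano group. The 4-fluorophenyl and 3-fluorophenyl members form a pair with the same atom in two places. In every member the substituent stands on the ring and touches none of the four atoms that gain a bond.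

What should a group out on the ring do to the reaction? The forecaster reasoned that propene would act as a mildly electron-rich partner and give electrons into the empty orbital of the azide. The forecaster argued that a more electron-poor azide would bring that orbital down and would have a lower barrier. The cyano group was expected to be the strongest withdrawing group of the set, and it should give the lowest barrier. The forecaster reasoned that a meta fluorine would withdraw almost purely through the bonds. The forecaster judged that a para chlorine would withdraw somewhat less in net effect. A para fluorine should donate back most strongly and largely cancel its own pull, and the forecaster expected that member to have the highest barrier.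

Time to put energies on the board. The level is ωB97M-V/def2-TZVP//B3LYP-D3(BJ)/def2-SVP in the gas phase, the energies are given in electronic energy and a barrier is counted from the separated molecules, unless something else is named. The four barriers come next. The blind forecast that the barriers would rise in the order the 4-cyanophenyl member, the 3-fluorophenyl member, the 4-chlorophenyl member and the 4-fluorophenyl member stays open: the calculation does not settle it: in rising order of the barrier in electronic energy above the separated molecules at ωB97M-V/def2-TZVP//B3LYP-D3(BJ)/def2-SVP in the gas phase: the 4-cyanophenyl member, 18.4 kcal/mol, and the 3-fluorophenyl member, 18.8 kcal/mol, and the 4-chlorophenyl member, 18.9 kcal/mol, and the 4-fluorophenyl member, 19.0 kcal/mol, about the same. Under these four we write a range of 0.6 kcal/mol between the lowest and the highest value of the barrier in electronic energy above the separated molecules at ωB97M-V/def2-TZVP//B3LYP-D3(BJ)/def2-SVP in the gas phase in the series. Beside it stands a range of 0.8 kcal/mol between the lowest and the highest value of the barrier in electronic energy above the separated molecules at B3LYP-D3(BJ)/def2-SVP in the gas phase in the series.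

Which other quantity changes from member to member along with the barrier? We take one at a time, and the reaction energy goes up on the board now. We begin the column with a reaction energy for the 4-chlorophenyl member of -31.3 kcal/mol in electronic energy between the separate, relaxed molecules of the two sides at ωB97M-V/def2-TZVP//B3LYP-D3(BJ)/def2-SVP in the gas phase. Beneath it goes a reaction energy for the 4-fluorophenyl member of -30.9 kcal/mol in electronic energy between the separate, relaxed molecules of the two sides at ωB97M-V/def2-TZVP//B3LYP-D3(BJ)/def2-SVP in the gas phase. The next line carries a reaction energy for the 4-cyanophenyl member of -32.2 kcal/mol in electronic energy between the separate, relaxed molecules of the two sides at ωB97M-V/def2-TZVP//B3LYP-D3(BJ)/def2-SVP in the gas phase. The column closes with a reaction energy for the 3-fluorophenyl member of -31.5 kcal/mol in electronic energy between the separate, relaxed molecules of the two sides at ωB97M-V/def2-TZVP//B3LYP-D3(BJ)/def2-SVP in the gas phase.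

Now we go to the saddle point itself. A word on what we mean by our terms: the bond orders are of Wiberg's kind, in the IAO basis and the charges are IAO charges, at B3LYP-D3(BJ)/def2-SVP. For the place of the saddle point on the path, the transition state is early in all four members.

How far have the two new bonds come? At the top of a fresh column, N3-C4 has made 30% of its change in bond order at the transition state of the 4-chlorophenyl member, and N6-C8 has made 39% of its change in bond order. Beneath that, N3-C4 has made 30% of its change in bond order at the transition state of the 4-fluorophenyl member, and N6-C8 has made 39% of its change in bond order. Then, N3-C4 has made 29% of its change in bond order at the transition state of the 4-cyanophenyl member, and N6-C8 has made 39% of its change in bond order. On the bottom line, N3-C4 has made 30% of its change in bond order at the transition state of the 3-fluorophenyl member, and N6-C8 has made 39% of its change in bond order.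

Now the charges, one atom at a time, starting at the terminal nitrogen. The first pair of members has N6 with a charge of -0.14 e at the transition state of the 4-chlorophenyl member and N6 with a charge of -0.15 e at the transition state of the 4-fluorophenyl member. The second pair has N6 with a charge of -0.13 e at the transition state of the 4-cyanophenyl member and N6 with a charge of -0.14 e at the transition state of the 3-fluorophenyl member. Then we cross to the methylene end of the alkene. Here we set down C8 with a charge of -0.29 e at the transition state of the 4-chlorophenyl member and C8 with a charge of -0.29 e at the transition state of the 4-fluorophenyl member. Beside them go C8 with a charge of -0.29 e at the transition state of the 4-cyanophenyl member and C8 with a charge of -0.29 e at the transition state of the 3-fluorophenyl member.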